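I start with the drawings. `CC(=O)c1ccc([C:2]2=[C:7](Cl)[CH2:5][O:8][C:1](=O)[CH2:9]2)cc1` and `CO[C:2]1=[C:7](Cl)[CH2:5][O:8][C:1](=O)[CH2:9]1` are both six-membered rings with one ring oxygen and a carbonyl group. Both carry chlorine on C7. C7 is double-bonded to C2. C2 holds the one thing that differs: a 4-acetylphenyl group in one, a methoxy group in the other. Everything else is shared.

Now the bonds. C9-C1 breaks and C5-O8 breaks. Carbon dioxide leaves and a chlorinated diene remains. C9-C2 rises to a double bond. C7-C5 rises to a double bond. C2-C7 drops to a single bond. C1-O8 rises to a double bond. The varied group sits right on C2, and C2 is bonded to C9, one end of a breaking bond. C5 is two bonds from C2.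

What does the swap do to the barrier? Where does it show at the transition state? I take the energies now. The level is ωB97M-V/def2-TZVP//B3LYP-D3(BJ)/def2-SVP in the gas phase and the energies are given in electronic energy, unless something else is named; a barrier is counted from the reactant at its lowest located minimum. In the calculation, going from the methoxy member to the 4-acetylphenyl member raises the barrier in electronic energy above the reactant at its lowest located minimum at ωB97M-V/def2-TZVP//B3LYP-D3(BJ)/def2-SVP in the gas phase by 12.5 kcal/mol, from 35.8 kcal/mol to 48.3 kcal/mol. Beside it I keep a second pair of barriers: the barrier in electronic energy above the reactant at its lowest located minimum at B3LYP-D3(BJ)/def2-SVP in the gas phase for the 4-acetylphenyl member, 43.0 kcal/mol, is higher than that for the methoxy member, 32.5 kcal/mol.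

I go to the two transition states. Bond orders are Wiberg bond orders in the IAO basis and charges are IAO charges, at B3LYP-D3(BJ)/def2-SVP. I begin at C9, the atom next to the group. The bond to ask about now is C9-C1. How long is it in each member? In the computed structures, C9-C1 at the transition state of the methoxy member, 1.68 Å, is shorter than that bond at the transition state of the 4-acetylphenyl member, 1.76 Å. I move on to C5-O8 and to the charges on C5 and C1. The two members are about the same in the C5-O8 distance, the charge on C5 and the charge on C1, all at the transition state. Which breaking bond has come further in each member? At the transition state of the methoxy member, C5-O8 is further along than C9-C1. At the transition state of the 4-acetylphenyl member, C5-O8 is further along than C9-C1. Where on the path does the saddle point sit? The transition state is central in both members.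

Where does each step end? Across the whole step, the reaction energy in electronic energy between the separate, relaxed molecules of the two sides at ωB97M-V/def2-TZVP//B3LYP-D3(BJ)/def2-SVP in the gas phase for the 4-acetylphenyl member, 1.3 kcal/mol, is higher than that for the methoxy member, -3.0 kcal/mol.

Two atoms remain. O8 leaves with C1 in carbon dioxide. What charge does it carry? The charge on O8 at the transition state of the methoxy member, -0.46 e, is more negative than that at the transition state of the 4-acetylphenyl member, -0.43 e. C9 stays in the diene. What charge sits there? The charge on C9 at the transition state of the methoxy member, -0.35 e, is more negative than that at the transition state of the 4-acetylphenyl member, -0.31 e. Does the charge on C9 go along with the barrier here?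

In this pair the lower barrier in electronic energy above the reactant at its lowest located minimum at ωB97M-V/def2-TZVP//B3LYP-D3(BJ)/def2-SVP in the gas phase goes with the more negative charge on C9 at the transition state.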